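`C/[N+:8]([CH2-:9])=[CH:6]\C#N.CO[CH:3]=[CH2:5]`

Let us put the bonds on the board. C6-C3 forms and C9-C5 forms; these are the two new bonds, and they join `C/[N+:8]([CH2-:9])=[CH:6]\C#N` to `CO[CH:3]=[CH2:5]`. In the ylide, C6 carries the cyano group and is drawn doubly bonded to the positive N8, while C9 is the methylene end drawn with the negative charge. In the vinyl ether, C3 carries the methoxy group and C5 is the plain methylene end. So the carbon with the cyano group meets the carbon with the methoxy group, and the two methylene ends meet each other. C3-C5 drops to a single bond, and so does C6-N8. What we draw on the right is `CO[C@H:3]1[C@H:6](C#N)[N:8](C)[CH2:9][CH2:5]1`, a five-membered ring made of one nitrogen and four carbons, with the methoxy and cyano groups on neighbouring ring carbons. The saddle point we have for this step is the exo one.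

Now the questions. How high is the climb from the two free molecules to that saddle point? How much energy is set free once the ring is closed? And how does each number read when we keep the structures and change only the level?

Before any energy goes on the board, the convention: energies are given in electronic energy at B3LYP-D3(BJ)/def2-SVP in the gas phase, unless something else is named, and a barrier is counted from the separated molecules. For the exo saddle point the calculation finds a barrier of 0.4 kcal/mol in electronic energy above the separated molecules at B3LYP-D3(BJ)/def2-SVP in the gas phase. For the closed ring we write down a -53.0 kcal/mol reaction energy in electronic energy between the separate, relaxed molecules of the two sides at B3LYP-D3(BJ)/def2-SVP in the gas phase.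

Now we go down the board, one name after another. We begin with a barrier of 3.3 kcal/mol in electronic energy above the separated molecules at B3LYP-D3(BJ)/def2-TZVP//B3LYP-D3(BJ)/def2-SVP in the gas phase. As a shift, set against B3LYP-D3(BJ)/def2-SVP, B3LYP-D3(BJ)/def2-TZVP//B3LYP-D3(BJ)/def2-SVP raises the barrier, counted from the separated molecules, by 2.9 kcal/mol, both in electronic energy in the gas phase. The ring closure comes with a -47.5 kcal/mol reaction energy in electronic energy between the separate, relaxed molecules of the two sides at B3LYP-D3(BJ)/def2-TZVP//B3LYP-D3(BJ)/def2-SVP in the gas phase.

The next name on the board brings a barrier of 4.3 kcal/mol in electronic energy above the separated molecules at M06-2X/def2-TZVP//B3LYP-D3(BJ)/def2-SVP in the gas phase. Here set against B3LYP-D3(BJ)/def2-SVP, M06-2X/def2-TZVP//B3LYP-D3(BJ)/def2-SVP raises the barrier, counted from the separated molecules, by 3.9 kcal/mol, both in electronic energy in the gas phase. Beside it stands a -56.3 kcal/mol reaction energy in electronic energy between the separate, relaxed molecules of the two sides at M06-2X/def2-TZVP//B3LYP-D3(BJ)/def2-SVP in the gas phase.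

One name remains, and its result is a barrier of 1.6 kcal/mol in electronic energy above the separated molecules at PBE0-D3(BJ)/def2-TZVP//B3LYP-D3(BJ)/def2-SVP in the gas phase. For the product side it has a -58.4 kcal/mol reaction energy in electronic energy between the separate, relaxed molecules of the two sides at PBE0-D3(BJ)/def2-TZVP//B3LYP-D3(BJ)/def2-SVP in the gas phase. And for the shift, set against B3LYP-D3(BJ)/def2-SVP, PBE0-D3(BJ)/def2-TZVP//B3LYP-D3(BJ)/def2-SVP raises the barrier, counted from the separated molecules, by 1.2 kcal/mol, both in electronic energy in the gas phase.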